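Take a good look at the two partners, and start with what is drawn. Here is the first: `c1ccc(C[C:4]#[CH:3])nc1`. Its triple bond joins C3 and C4. C3 sits at the end of the chain and carries one hydrogen. C4 carries a methylene group, and that methylene group is joined to a ring carbon next to the ring nitrogen. The ring has six atoms, one of them nitrogen. Here is the second partner: `C[S:8][OH:5]`. Its sulfur, S8, carries a methyl group and is bonded to O5, and O5 carries H5.

What has to happen? H5 leaves O5 for one carbon of the triple bond, and S8 goes to the other carbon. The triple bond has two ends, and that gives you a fork. One way is drawn like this: `c1ccc(C[C:4]#[CH:3])nc1.C[S:8][OH:5]>>C[S@@:8](/[CH:3]=[CH:4]/Cc1ccccn1)=[O:5]`. Here C3-S8 forms, C4-H5 forms and O5-H5 breaks. Its product is `C[S@](=O)/C=C/Cc1ccccn1`. The other way is drawn like this: `c1ccc(C[C:4]#[CH:3])nc1.C[S:8][OH:5]>>C[S@@:8]([C:4](Cc1ccccn1)=[CH2:3])=[O:5]`. Here C4-S8 forms, C3-H5 forms and O5-H5 breaks. Its product is `C=C(Cc1ccccn1)[S@](C)=O`. On each path two bonds form and one breaks, the triple bond ends as a double bond, and O5-S8 goes from a single to a double bond. What is open? How do the changing bonds stand at each transition state? How high is each barrier?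

Begin with sulfur going to C3. The optimised structure has C4-H5 at 1.47 Å and C3-S8 at 2.33 Å and O5-H5 at 1.15 Å at the transition state of the sulfur at less substituted carbon path. How far has each bond come? Bond orders are Wiberg bond orders in the IAO basis, at B3LYP-D3(BJ)/def2-SVP. Take the new carbon-sulfur bond: C3-S8 has made 47% of its change in bond order at the transition state of the sulfur at less substituted carbon path. The hydrogen moves between two atoms, and here C4-H5 has made 37% of its change in bond order, while O5-H5 has made 31% of its change in bond order.

Now send sulfur to C4. The optimised structure on this path has C3-H5 at 1.46 Å and C4-S8 at 2.37 Å and O5-H5 at 1.15 Å at the transition state of the sulfur at more substituted carbon path. Again take the new carbon-sulfur bond: C4-S8 has made 46% of its change in bond order. Around the moving hydrogen, C3-H5 has made 37% of its change in bond order, while O5-H5 has made 38% of its change in bond order.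

How high are the two barriers? The setting, unless another is named: electronic energy, ωB97M-V/def2-TZVP//B3LYP-D3(BJ)/def2-SVP, the gas phase, with a barrier measured from the separated molecules. Set side by side in the calculation, going from the sulfur at less substituted carbon path to the sulfur at more substituted carbon path lowers the barrier in electronic energy above the separated molecules at ωB97M-V/def2-TZVP//B3LYP-D3(BJ)/def2-SVP in the gas phase by 5.1 kcal/mol, from 16.9 kcal/mol to 11.8 kcal/mol. And the verdict on the two? The sulfur at more substituted carbon path is favoured over the sulfur at less substituted carbon path, of the paths computed.

What sets the two transition states apart? Start with the bond that breaks on both paths. O5-H5 at the transition state of the sulfur at less substituted carbon path, 1.15 Å, and that bond at the transition state of the sulfur at more substituted carbon path, 1.15 Å, are about the same. And its share of change in bond order? The share of its change in bond order that O5-H5 has made at the transition state of the sulfur at more substituted carbon path, 38%, is larger than that at the transition state of the sulfur at less substituted carbon path, 31%.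

Now look inside each path in turn. With sulfur going to C3, C3-S8 is further along than O5-H5 at the transition state of the sulfur at less substituted carbon path. Where does that transition state stand on its path? The transition state of the sulfur at less substituted carbon path is early. With sulfur going to C4, at the transition state of the sulfur at more substituted carbon path, O5-H5 and C3-H5 are about equally far along. And where does this one stand? The transition state of the sulfur at more substituted carbon path is central.

What about the two products, measured against the starting molecules? The reaction energy in electronic energy between the separate, relaxed molecules of the two sides at ωB97M-V/def2-TZVP//B3LYP-D3(BJ)/def2-SVP in the gas phase on the sulfur at less substituted carbon path, -30.2 kcal/mol, is higher than that on the sulfur at more substituted carbon path, -31.8 kcal/mol. And the barriers at the level that supplied the geometries? The barrier in electronic energy above the separated molecules at B3LYP-D3(BJ)/def2-SVP in the gas phase on the sulfur at more substituted carbon path, 5.4 kcal/mol, is lower than that on the sulfur at less substituted carbon path, 10.8 kcal/mol.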